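Look with me at the groups on the reacting atoms in this reaction: `Clc1cccc(-c2ccccc2[C:10]2=[CH:8][C:5](=[O:9])[C:1](=[O:7])[O:2]2)c1>>Clc1cccc(-c2ccccc2[C:10]([CH:8]=[C:5]=[O:9])=[O:2])c1.[C-:1]#[O+:7]`. As drawn, from left to right, this step is a loss of carbon monoxide from a furan-2,3-dione to an alpha-oxoketene.

What do you see in the reactant? It holds a five-membered ring with one oxygen in it. That oxygen, O2, is bonded to the carbonyl carbon C1 on one side and to C10 on the other. C1 carries O7 outside the ring and is bonded to C5, a second carbonyl carbon, with O9 as its oxygen. C5 is also bonded to C8, which bears one hydrogen and is double-bonded to C10. And what sits on C10? A benzene ring, whose ortho carbon carries a second benzene ring, with a chlorine meta to the link between the two rings.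

Now the product side, where you find two molecules. One is carbon monoxide, made of C1 and O7, with a formal negative charge on C1 and a formal positive charge on O7. The other is the open-chain alpha-oxoketene, in which C10 is a ketone carbon and C8 links it to the ketene carbon C5.

Which bonds are gone? O2-C1 and C1-C5 break, and the ring opens. Which bonds are new? No pair of atoms is newly bonded on the product side. O2-C10 rises to a double bond, C5-C8 rises to a double bond, and C8-C10 drops to a single bond. C1-O7 is drawn double on the left and triple on the right. Where does that leave C5? Bonded to C8 and O9 alone. O2 ends bonded to C10 alone.

Reaction energies are differences between the separate, relaxed molecules of the two sides; electronic energies in the gas phase are used throughout; both levels are run on one set of geometries, from B3LYP-D3(BJ)/def2-SVP. This step's reaction energy is 21.8 kcal/mol at B3LYP-D3(BJ)/def2-SVP and 13.6 kcal/mol at ωB97M-V/def2-TZVP: the reaction energy shifts by -8.2 kcal/mol. Among the 350 steps counted for this class, the shift has its median at -8.0 kcal/mol; -8.7 kcal/mol to -6.3 kcal/mol holds eight of ten; among those counted, this step lies inside that span. Given a further step of the class, its reaction energy at B3LYP-D3(BJ)/def2-SVP less 8.0 kcal/mol stands for the one at ωB97M-V/def2-TZVP; 1.7 kcal/mol is the margin, as far as that span reaches from the median; that margin is on the change of level alone. This step by the rule: 21.8 kcal/mol less 8.0 kcal/mol comes to 13.8 kcal/mol, where ωB97M-V/def2-TZVP gives 13.6 kcal/mol, 0.2 kcal/mol away, inside the margin.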